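`CO[C:9]1=[CH:5][C:7](=O)[C@@H:4]1OC(C)(C)C`

A tert-butoxy group sits on C4 and a methoxy group on C9, and these two carbons are directly bonded. In `CO[C:9]1=[CH:5][C:7](=O)[C@@H:4]1OC(C)(C)C`, C4 is the saturated ring carbon: it carries one hydrogen and the tert-butoxy oxygen, and it is a stereocentre as drawn. Its two ring neighbours are C9 and the carbonyl carbon C7. C9 carries the methoxy group and is joined by the ring double bond to C5, which bears one hydrogen. C5 is in turn bonded to C7, so C4, C9, C5 and C7 make up a four-membered ring with one carbon-carbon double bond and one ketone carbonyl. Both ether groups therefore stand on the ring, on adjacent carbons, and the carbonyl carbon is bonded to the carbon that bears the tert-butoxy group.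

The reaction opens this ring at that bond: C7-C4 breaks, and no new bond forms. C7-C5 rises to a double bond. C9-C4 rises to a double bond. C5-C9 drops to a single bond.

The product is the open chain `CO/[C:9]([CH:5]=[C:7]=O)=[CH:4]/OC(C)(C)C`, whose four former ring carbons run C4, C9, C5, C7. C7 now ends the chain, with double bonds to C5 and to its oxygen. C5 still bears its hydrogen. C9 keeps the methoxy group and is bonded to both C5 and C4. C4 keeps its hydrogen and the tert-butoxy group, and as an alkene carbon it is no longer a stereocentre. As drawn, the methoxy and tert-butoxy groups lie on opposite sides of the C9-C4 double bond.

As drawn, this reaction is an electrocyclic ring opening of a cyclobutenone to a vinylketene; a card of that class is counted over 35 such reactions that we have computed ourselves, each with a path that joins its two ends; all of them have a group bound through O, N, S or Se as their varied group, and have 12 to 16 non-hydrogen atoms in all. Energies are electronic energies at ωB97M-V/def2-TZVP//B3LYP-D3(BJ)/def2-SVP in the gas phase; a barrier counts from the minimum at the reactant end of the path. On the card the middle eight tenths of the barriers run from 22.3 kcal/mol to 35.6 kcal/mol, around a median of 28.8 kcal/mol. Tried on its own members, each left out in turn, the median of the others misses the calculated barrier by 4.4 kcal/mol on the mean; 31% of these estimates lie within two kcal/mol. Made without this reaction, the estimate is 28.7 kcal/mol. Calculated, the barrier is 34.0 kcal/mol. This barrier lies inside the span in which eight of ten of the card's barriers lie. The estimate missed by 5.3 kcal/mol, too low; that is larger than the card's mean error of 4.4 kcal/mol. At the saddle point, C7-C4 measures 2.11 Å to 2.20 Å in eight of ten of the card's reactions, 2.15 Å by the card's estimate and 2.16 Å in the calculation. As judged by how far its bonds have changed, the saddle point is late.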